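Every bond stays in place through this step, and the end is drawn exactly as the start is. The step, each time, is the passage of two linked aromatic rings through one plane. The first molecule is `COCc1nn(c(c2[n:3][n:4](-[c:2]3[c:6](ccc[cH:7]3)Cl)[c:8](c12)[CH3:5])=O)CC`, compound P: a five-membered aromatic ring holding the neighbouring nitrogens N3 and N4 is fused to a six-membered ring, and N4 carries a benzene ring. That six-membered ring bears a carbonyl oxygen, an ethyl group on nitrogen and a methoxymethyl group. Energies and structures come from a neural network potential named OrbMol v2. The second molecule is `C(C)C(=O)c1[s:13][c:16]([c:17]([CH3:9])c1-c1ccc(cc1)S(=O)(N)=O)-[c:10]1[c:15]([Cl:11])ccc[cH:14]1`, compound Q, in which a five-membered aromatic ring containing the sulfur S13 carries a benzene ring at C16.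

Both axes are single bonds joining a benzene ring to a five-membered ring. They differ at the five-membered end, which is the nitrogen N4 in compound P and the carbon C16 in compound Q. To read such a step from a drawing, look first at the atoms flanking the axis, for these edges must slide past each other when the rings share a plane. Of the four atoms beside the axis of compound P, C6 bears a chlorine, C7 bears a hydrogen, C8 bears a methyl group and N3 is bare. Of the four atoms beside the axis of compound Q, C17 bears a methyl group, S13 is bare, C15 bears a chlorine and C14 bears a hydrogen.

At the transition state C8 of compound P faces C7 and N3 faces C6. At the transition state the twist about N4-C2 of compound P comes to 0°; it is about 70° at the start and about 75° at the end. Where C8 of compound P passes C7, H5···H7 closes to 1.97 Å in the transition structure. Counting starts at the starting form, with gas-phase electronic energy. The passage takes a climb of 14.3 kcal/mol to the saddle point for compound P. A single starting conformer stands behind each barrier. The end minus the start of compound P comes to 0.2 kcal/mol, and the two count as level. The potential imitates ωB97M-V/def2-TZVPD.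

At the saddle point C15 of compound Q faces S13 and C14 faces C17. The twist of one ring against the other of compound Q is about 70° at the start, 1° in the transition state and about 70° at the end. Where C15 of compound Q passes S13, Cl11···S13 closes to 2.93 Å in the transition structure. On the edge where C14 of compound Q faces C17, the closest contact at the transition state is H14···H9 at 1.97 Å. C10-C16 of compound Q goes from 1.48 Å at the start to 1.49 Å at the saddle and to 1.48 Å at the end. This passage demands a barrier of 9.1 kcal/mol for compound Q. One way over the top was located in each molecule, and more may exist. The end of compound Q lies at 0.2 kcal/mol against the start, which counts as level. From compound Q to compound P the barrier goes up by 5.2 kcal/mol. Compound P carries a fused six-membered ring, while compound Q carries a propanoyl group and a second benzene ring with a sulfonamide group. These molecules differ in more than the groups next to the axis.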